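Take nothing on trust, and start at the reactant end of the path, with the structures as they are drawn: `O=[N+]([O-])c1ccc(/[CH:2]=[S+:6]/[O-:1])cc1.FC(F)(F)[C:9]#[CH:5]>>O=[N+]([O-])c1ccc([C@H:2]2[S:6][O:1][C:9](C(F)(F)F)=[CH:5]2)cc1`. As drawn, from left to right, this step is a 1,3-dipolar cycloaddition of a sulfine (a thiocarbonyl oxide) to an alkyne.

In `O=[N+]([O-])c1ccc(/[CH:2]=[S+:6]/[O-:1])cc1` C2 carries one hydrogen and a benzene ring with a nitro group at the opposite ring position, and C2 is drawn double-bonded to S6. S6 bears a formal positive charge, and O1, bound to S6 alone, bears a formal negative charge. In `[CH:5]#[C:9]C(F)(F)F` C9 and C5 are joined by a triple bond; C9 carries the trifluoromethyl group and C5 a hydrogen.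

Now read the right-hand side atom by atom, and check each link. C2 is bonded to C5, and O1 is bonded to C9: two bonds form, C2-C5 and O1-C9. Check the alkyne's ends too: the trifluoromethyl group sits on C9, the atom joined to O1, and the hydrogen on C5, the atom joined to C2. S6 stays joined to both C2 and O1, and a ring of five atoms closes: C2, S6, O1, C9, C5. C2-S6 drops to a single bond, and C5-C9, drawn triple on the left, is drawn double in the ring. The right-hand side shows no formal charge on S6 or O1.

Distances and heights lie beyond what a drawing shows, and each needs a stated basis. For the energies, what follows is electronic energy at B3LYP-D3(BJ)/def2-SVP in the gas phase wherever nothing else is named, with each barrier counted from the complex of the two partners. For the bonds, charges are IAO charges and bond orders are Wiberg bond orders in the IAO basis.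

The atoms to watch are C2 and C5, and O1 and C9. Where does the transition state lie? The transition state lies at 39% of the stretch of the path in which the bonds change. What stands at C2-C5 and O1-C9 at that saddle point? At 39% of the stretch of the path in which the bonds change the electronic energy at B3LYP-D3(BJ)/def2-SVP in the gas phase is 13.5 kcal/mol above the complex of the two partners, with C2-C5 at 2.24 Å (bond order 0.32), O1-C9 at 2.10 Å (0.30). And how far have the bond changes themselves come there? Judged by how far the bond changes have come at the transition state, 29% on average (under 40% early, over 60% late), the transition state is early; the per cent of the stretch says where it lies on the way, which is another measure.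

How high is this saddle point, and what does a second level give for it? The climb comes out as a 13.5 kcal/mol barrier in electronic energy above the complex of the two partners at B3LYP-D3(BJ)/def2-SVP in the gas phase. Beside it stands a 20.1 kcal/mol barrier in electronic energy above the complex of the two partners at ωB97M-V/def2-TZVP//B3LYP-D3(BJ)/def2-SVP in the gas phase. The path has a single stage.

Further along, what do C2-C5 and O1-C9 show? At 96% of the stretch of the path in which the bonds change the electronic energy at B3LYP-D3(BJ)/def2-SVP in the gas phase is 39.1 kcal/mol below the complex of the two partners, with C2-C5 at 1.64 Å (bond order 0.95), O1-C9 at 1.43 Å (1.00). The point at 96% of that stretch is not the path's end: its energy stands 22.3 kcal/mol above the minimum at the product end of the path. The calculation closes with a -61.4 kcal/mol reaction energy in electronic energy between the minima at the two ends of the path at B3LYP-D3(BJ)/def2-SVP in the gas phase. The def2-SVP basis is too small for the bonds of oxidised sulfur. B3LYP-D3(BJ)/def2-SVP puts this step's reaction energy too low: on the same geometries ωB97M-V/def2-TZVP gives -54.1 kcal/mol.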